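In `FC(F)(F)[C:8]#[N+:6][S-:1].c1coc([C:5]#[N:9])n1>>FC(F)(F)[c:8]1[n:6][s:1][c:5](-c2ncco2)[n:9]1`, the bonds to be made are C8-N9 and S1-C5. As drawn, from left to right, this step is a 1,3-dipolar cycloaddition of a nitrile sulfide to a nitrile. The nitrile sulfide is built on the atoms C8, N6 and S1: C8 is triple-bonded to N6, N6 is singly bonded to S1, and the drawing places a formal positive charge on N6 and a formal negative charge on S1. C8 carries a trifluoromethyl group as its one substituent. The nitrile is an oxazole ring with a cyano group: C5 is triple-bonded to N9 and is attached to the ring carbon between the ring oxygen and the ring nitrogen. N9 is the terminal atom of that group and carries no substituent. The product side holds a single molecule, a thiadiazole, with a five-membered ring of one sulfur, two nitrogens and two carbons. The new bond C8-N9 joins the carbon bearing the trifluoromethyl group to the nitrile nitrogen, and the new bond S1-C5 joins the sulfur to the nitrile carbon. The carbon-nitrogen triple bonds of both reactants are gone, and the atoms of each pair are neighbours in the new ring. The product is drawn with no formal charges. One set of geometries, optimised at B3LYP-D3(BJ)/def2-SVP, serves both levels; all energies are electronic energies in the gas phase; by reaction energy is meant the difference between the separate, relaxed molecules of the two sides. This step's reaction energy reads -64.7 kcal/mol at B3LYP-D3(BJ)/def2-SVP and -62.4 kcal/mol at B3LYP-D3(BJ)/def2-TZVP, a shift of +2.3 kcal/mol. Over 61 counted steps of this class, the median shift is +3.3 kcal/mol and eight of ten fall between +2.6 kcal/mol and +4.0 kcal/mol; among those counted, this step lies under that span. With a further step of this class in hand, add 3.3 kcal/mol to the value at B3LYP-D3(BJ)/def2-SVP, and the result estimates its reaction energy at B3LYP-D3(BJ)/def2-TZVP, with a margin of 0.7 kcal/mol, as far as that span reaches from the median; that margin is on the change of level alone. For this step the rule yields -64.7 kcal/mol plus 3.3 kcal/mol, that is -61.4 kcal/mol; the value computed at B3LYP-D3(BJ)/def2-TZVP is -62.4 kcal/mol; the difference, 1.0 kcal/mol, is outside the margin. With the geometries unchanged, a better level, ωB97M-V/def2-TZVP, gives this step a reaction energy of -71.9 kcal/mol.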